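Which bonds have to be made and broken to turn the ring on the left of `C[C@@H:6]1[O:4][CH:7]=[C:8]1c1ccoc1>>C/[CH:6]=[C:8](/c1ccoc1)[CH:7]=[O:4]` into the open chain on the right?

The step drawn here, read from left to right, is a four-electron ring opening of a 2H-oxete.

O4-C6 breaks, and it is the one bond lost outright. No new bond forms between atoms that were apart in the reactant: the other three changes are changes of order on bonds already there. O4-C7 rises to a double bond, C8-C6 rises to a double bond, and C7-C8 drops to a single bond.

Now let us see what those labels stand for in the reactant. It is a ring of four atoms, one oxygen and three carbons. Going round it, you meet O4, C6, C8, C7 and then O4 again. O4 is the ring oxygen, bonded to C6 and to C7. C6 is a saturated carbon: besides O4 and C8 it carries a methyl group and one hydrogen, and it is a stereocentre, drawn with a defined configuration. C7 is the alkene carbon bonded to O4, and it carries one hydrogen. C8 is the other alkene carbon; it carries no hydrogen, and it holds a furan ring, attached through a furan carbon that has no bond to the furan oxygen. The methyl group and the furan ring appear on both sides of the arrow, and no bond inside them changes.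

The product is an open chain with two new features: an aldehyde, in which C7 bears its hydrogen and the doubly bonded O4, and a carbon-carbon double bond between C8 and C6. C6, now an alkene carbon bearing the methyl group and one hydrogen, is no stereocentre. As drawn, the methyl group on C6 and the aldehyde carbon C7 on C8 stand on the same side of that double bond.

In this class one molecule passes through the saddle point; level, geometries and harmonic frequencies: B3LYP-D3(BJ)/def2-SVP, gas phase; both barriers count from the reactant at its lowest located minimum. The energy that vibrations keep at absolute zero, the zero-point energy, differs between starting point and saddle point: that difference is added. 29.4 kcal/mol in electronic energy, 27.5 kcal/mol with zero-point energy: a correction of -1.9 kcal/mol. In the 212 reactions counted for this class the median correction is -1.8 kcal/mol, four in five from -2.0 kcal/mol to -1.3 kcal/mol. Among these reactions a correction of -1.8 kcal/mol brought the electronic barrier to the one with zero-point energy, within a margin of 0.5 kcal/mol, in at least four cases in five. 29.4 kcal/mol less 1.8 kcal/mol leaves 27.6 kcal/mol; computed: 27.5 kcal/mol; the gap, 0.1 kcal/mol, lies inside the margin.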